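How far along its path does the saddle point of this step lie, and how does that compare with other steps of its class?

Begin at the reactant end of the path, before any bond has started to change. The step as drawn is `C=C/[CH:3]=[N+:8](/C)[O-:5].COC[C:4]#[CH:2]>>C=C[C@H:3]1[N:8](C)[O:5][C:4](COC)=[CH:2]1`. The step drawn here, read from left to right, is a 1,3-dipolar cycloaddition of a nitrone to an alkyne.

At this end there are two molecules. The nitrone is `C=C/[CH:3]=[N+:8](/C)[O-:5]`. Its reacting atoms run C3, N8, O5: C3 is joined to N8 by a double bond, N8 carries a formal positive charge, and O5 carries a formal negative charge. The alkyne is `COC[C:4]#[CH:2]`, and its reacting atoms are C2 and C4, joined by a triple bond.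

Now look at what stands on those atoms. C3 bears one hydrogen and a vinyl group, and the carbon-carbon double bond of that vinyl group stays as it is from one side of the reaction to the other. N8 bears a methyl group. O5 is a terminal oxygen, bonded to N8 alone. C2 is the terminal carbon of the alkyne and bears one hydrogen. C4 bears a methoxymethyl group, whose methylene carbon stands between C4 and the ether oxygen.

Then read the changes off the two sides of the arrow. Two new bonds appear. C3-C2 forms between the carbon end of the nitrone and the terminal carbon of the alkyne. O5-C4 forms between the oxygen of the nitrone and the alkyne carbon that bears the methoxymethyl group. C3-N8 drops to a single bond, and C2-C4 drops from a triple to a double bond. Neither of these two is lost outright.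

The product is `C=C[C@H:3]1[N:8](C)[O:5][C:4](COC)=[CH:2]1`. In it C3, N8, O5, C4 and C2 stand in one ring of five atoms, and N8 and O5 carry no formal charge. C2 keeps its hydrogen, C4 its methoxymethyl group and N8 its methyl group. C3 keeps its hydrogen and its vinyl group, and it is a stereocentre as drawn.

Between the two ends lies the saddle point, where the reacting atoms form a ring of five atoms. C3-C2 and O5-C4 are the two bonds to watch along the path.

Energies are electronic, at B3LYP-D3(BJ)/def2-SVP in the gas phase, counted from the complex of the two partners; how far a bond has come means the share made of its change in Wiberg bond order between the path's two ends. 16.1 kcal/mol is the barrier, -37.0 kcal/mol the reaction energy. At the saddle point C3-C2 measures 2.17 Å (bond order 0.35) and O5-C4 measures 2.08 Å (bond order 0.33). There the two forming bonds have come 33% of their way on the mean; in its class, 223 steps computed alike, the median is 31% and eight of ten lie between 28% and 33%: this step lies at the upper edge of that span. Up to a reaction energy of -43.3 kcal/mol, their median, these steps make up the more downhill half, with saddle points at a median of 29%; the other half at 32%: in this class the bonds have come less far at the saddle points of the more downhill steps; this step is of the less downhill half. Its class beside two others computed alike, in the order of their median reaction energies; each gives that median and the median of how far the bonds have come at the saddle points: this step's class, 223 steps: -43.3 kcal/mol, 31%; a 1,3-dipolar cycloaddition of a sulfine (a thiocarbonyl oxide) to an alkene, 299 steps: -30.6 kcal/mol, 37%; a [1,7]-sigmatropic hydrogen shift, 67 steps: -3.7 kcal/mol, 49%. At the more reliable ωB97M-V/def2-TZVP the median reaction energy for the 1,3-dipolar cycloaddition of a sulfine to an alkene would be about -27 kcal/mol in place of -30.6 kcal/mol.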